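Bonds to make in `COC(=O)C[C:4]#[N+:1][S-:3].C[C:6]#[C:2]C(F)(F)F>>COC(=O)C[c:4]1[n:1][s:3][c:2](C(F)(F)F)[c:6]1C`: C4-C6 and S3-C2, both new. Nothing breaks outright as drawn. C4-N1 and C6-C2 are triple bonds on the left, and both stand as ring bonds in the product.

As drawn, from left to right, this step is a 1,3-dipolar cycloaddition of a nitrile sulfide to an alkyne.

Reading around the product ring gives C4, N1, S3, C2 and C6, five atoms. The trifluoromethyl group stays on C2, the methyl group stays on C6, and the methylene carrying the ester group stays on C4. S3 ends up bonded to the carbon with the trifluoromethyl group.

The saddle point and the minima on both sides were optimised at B3LYP-D3(BJ)/def2-SVP, and every other level here is a single point on those geometries. What barrier does each level give for this one saddle point? What reaction energy goes with it? And how far does each barrier lie from the value at the geometry's own level?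

For these notes, energies are given in electronic energy at B3LYP-D3(BJ)/def2-SVP in the gas phase, unless something else is named, and a barrier is counted from the separated molecules.

Barriers first. For the geometry's own level, the calculation gives a barrier in electronic energy above the separated molecules at B3LYP-D3(BJ)/def2-SVP in the gas phase that comes to 6.0 kcal/mol. Swapping the basis set, the single point on those structures gives a barrier in electronic energy above the separated molecules at B3LYP-D3(BJ)/6-31G(d)//B3LYP-D3(BJ)/def2-SVP in the gas phase that comes to 6.4 kcal/mol. The next basis set gives a barrier in electronic energy above the separated molecules at B3LYP-D3(BJ)/def2-TZVP//B3LYP-D3(BJ)/def2-SVP in the gas phase that comes to 8.9 kcal/mol. Now three other functionals, each with its own basis set. The single point with the opening one of these gives a barrier in electronic energy above the separated molecules at M06-2X/6-311+G(d,p)//B3LYP-D3(BJ)/def2-SVP in the gas phase that comes to 10.8 kcal/mol. Next in line stands a barrier in electronic energy above the separated molecules at ωB97M-V/def2-TZVP//B3LYP-D3(BJ)/def2-SVP in the gas phase that comes to 10.6 kcal/mol. The last of the three shows a barrier in electronic energy above the separated molecules at ωB97X-D/6-311+G(d,p)//B3LYP-D3(BJ)/def2-SVP in the gas phase that comes to 12.3 kcal/mol.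

Now the two ends of the step, in that same order of levels. Product against reactants, the geometry's own level has a reaction energy of -83.9 kcal/mol in electronic energy between the separate, relaxed molecules of the two sides at B3LYP-D3(BJ)/def2-SVP in the gas phase. The two other basis sets come next, starting with a reaction energy of -84.8 kcal/mol in electronic energy between the separate, relaxed molecules of the two sides at B3LYP-D3(BJ)/6-31G(d)//B3LYP-D3(BJ)/def2-SVP in the gas phase. Then there is a reaction energy of -80.5 kcal/mol in electronic energy between the separate, relaxed molecules of the two sides at B3LYP-D3(BJ)/def2-TZVP//B3LYP-D3(BJ)/def2-SVP in the gas phase. Of the three other functionals, the calculation gives a reaction energy of -82.8 kcal/mol in electronic energy between the separate, relaxed molecules of the two sides at M06-2X/6-311+G(d,p)//B3LYP-D3(BJ)/def2-SVP in the gas phase. Next on the list is a reaction energy of -89.8 kcal/mol in electronic energy between the separate, relaxed molecules of the two sides at ωB97M-V/def2-TZVP//B3LYP-D3(BJ)/def2-SVP in the gas phase. The list closes with a reaction energy of -85.4 kcal/mol in electronic energy between the separate, relaxed molecules of the two sides at ωB97X-D/6-311+G(d,p)//B3LYP-D3(BJ)/def2-SVP in the gas phase.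

Last, each barrier against the geometry's own level, in the order used above. Basis sets come up again. In the calculation, set against B3LYP-D3(BJ)/def2-SVP, B3LYP-D3(BJ)/6-31G(d)//B3LYP-D3(BJ)/def2-SVP moves the barrier, counted from the separated molecules, by 0.5 kcal/mol, which counts as about the same, both in electronic energy in the gas phase. For the next basis set, set against B3LYP-D3(BJ)/def2-SVP, B3LYP-D3(BJ)/def2-TZVP//B3LYP-D3(BJ)/def2-SVP raises the barrier, counted from the separated molecules, by 2.9 kcal/mol, both in electronic energy in the gas phase. Among the other functionals, set against B3LYP-D3(BJ)/def2-SVP, M06-2X/6-311+G(d,p)//B3LYP-D3(BJ)/def2-SVP raises the barrier, counted from the separated molecules, by 4.9 kcal/mol, both in electronic energy in the gas phase. Then, set against B3LYP-D3(BJ)/def2-SVP, ωB97M-V/def2-TZVP//B3LYP-D3(BJ)/def2-SVP raises the barrier, counted from the separated molecules, by 4.7 kcal/mol, both in electronic energy in the gas phase. For the remaining level, set against B3LYP-D3(BJ)/def2-SVP, ωB97X-D/6-311+G(d,p)//B3LYP-D3(BJ)/def2-SVP raises the barrier, counted from the separated molecules, by 6.4 kcal/mol, both in electronic energy in the gas phase.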